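The problem as it is set: dihydrogen adds to a ketene that carries a carboxamide group, `NC(=O)[CH:2]=[C:9]=O.[H][H]>>NC(=O)[CH2:2][CH:9]=O`. How high is the barrier, and which of the two new bonds to carbon, C9-Ha or C2-Hb, is further along at the transition state? On the convention of the answer: the level is B3LYP-D3/TZVP in the gas phase and the energies are given in electronic energy, unless something else is named; a barrier is counted from the separate reactants, each as the data set optimised it on its own. The energies are the RGD1 data set's own, at B3LYP-D3/TZVP; the set assigned the saddle point to this reaction with a trained classifier and reports no path followed from it at a DFT level; bond orders and charges are ours, at B3LYP-D3(BJ)/def2-SVP on the data set's geometries.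

What has to be known at the outset is which bonds change, and that can be read off the structures. The reactants are `NC(=O)[CH:2]=[C:9]=O` and `[H][H]`, and the product is the single molecule `NC(=O)[CH2:2][CH:9]=O`. Hb-Ha breaks. C2-Hb forms, and C9-Ha forms. C2 and C9 are drawn with a double bond in the reactant and a single bond in the product. C2, C9, Ha and Hb are therefore the four atoms of a ring at the saddle point.

What would a solver without a computer say about the height? The forecaster reasoned that dihydrogen has a strong bond and nothing that takes up electron density easily. It held that a four-membered arrangement should be orbitally unfavourable, so that an addition of this kind without a catalyst should be costly. The forecaster argued that the polarised cumulated system should make a ketene an easier partner than a plain alkene. It thought that the carboxamide group on C2 should take back part of that advantage. What does the calculation give? It gives a barrier of 53.0 kcal/mol in electronic energy at B3LYP-D3/TZVP in the gas phase (above the separate reactants, each as the data set optimised it on its own). On the height, the blind forecast of 55.0 kcal/mol for the barrier in electronic energy at B3LYP-D3/TZVP in the gas phase (above the separate reactants, each as the data set optimised it on its own) came out 2.0 kcal/mol too high, which counts as a hit.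

What must be known about the other side of the hill? The forecaster expected energy to be released, because it counted two strong bonds from carbon to hydrogen among the gains. From that it inferred that the bond between the two hydrogens should be stretched yet unbroken at the saddle point. The calculation gives a reaction energy of -31.3 kcal/mol in electronic energy at B3LYP-D3/TZVP in the gas phase (between the molecules of the two sides, each as the data set optimised it on its own). For the way back it gives an 84.3 kcal/mol reverse barrier in electronic energy at B3LYP-D3/TZVP in the gas phase (above the product as the data set optimised it on its own). The geometry of the saddle point has an Hb-Ha distance of 1.05 Å at the transition state. On that stretch, the forecast of 1.05 Å for Hb-Ha came out exactly right, which counts as a hit.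

Now the second question: how do the two new bonds stand at the saddle point? The forecaster pictured C2 as the nucleophilic end of the ketene. It reasoned that Hb should bond to C2 readily, and it expected a short contact there. The distances come next: C9-Ha at the transition state, 1.28 Å, is shorter than C2-Hb, 1.69 Å. On the contact at C2, the blind forecast of 1.45 Å for C2-Hb at the transition state came out 0.24 Å too short.

A distance alone is a crude witness, and a sceptic asks for bond orders as well. What the words mean here: bond orders are Wiberg bond orders in the IAO basis and charges are IAO charges, at B3LYP-D3(BJ)/def2-SVP on the data set's geometries. By that measure, the bond order of C2-Hb at the transition state, 0.23, is smaller than that of C9-Ha, 0.54. On how far each has come: C2-Hb has made 25% of its change in bond order at the transition state, and C9-Ha has made 60% of its change in bond order. For the breaking bond, Hb-Ha has made 75% of its change in bond order. The carbon-carbon bond of the ring appears as C2-C9 with a bond order of 1.33. Where does the charge sit in the ring? The calculation puts a charge of 0.25 e on Hb and a charge of -0.29 e on C2. Its other pair carries a charge of 0.10 e on Ha and a charge of 0.21 e on C9.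

In short: a barrier of 53.0 kcal/mol in electronic energy at B3LYP-D3/TZVP in the gas phase (above the separate reactants, each as the data set optimised it on its own); C9-Ha further along than C2-Hb at the transition state.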